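`C1CC(C[CH2:5][N+:9]#[C-:6])C1`

Two bonds are in play here, C5-C6 and C5-N9, and you can read both off the drawing: `C1CC(C[CH2:5][N+:9]#[C-:6])C1>>C1CC(C[CH2:5][C:6]#[N:9])C1`. The step drawn here, read from left to right, is a rearrangement of an isocyanide to a nitrile. What do you have on the left? A cyclobutane ring carrying a two-carbon chain, and that chain ends in an isocyano group. Which atom holds the group to the chain? It is N9, bonded to the methylene carbon C5. N9 bears a formal positive charge, and the terminal carbon C6, triple-bonded to N9, bears a formal negative charge. What do you have on the right? A nitrile, with a cyano group at the end of the chain. Now compare the two drawings at the reacting atoms. C5-C6 is the new bond, and C5-N9 is lost. Where does that leave the cyano group? C6 is now the atom bonded to the methylene carbon C5, and N9 is the terminal atom. Both C6 and N9 are formally neutral in the product. Geometries, harmonic frequencies and energies are all computed at B3LYP-D3(BJ)/def2-SVP in the gas phase; each reaction energy is the difference between the reactant and the product, each at its lowest located minimum: what the product side has, less what the reactant side has; the class is one in which one molecule becomes another; each species counts as an ideal gas at 1 atm, 298.15 K. This step's reaction energy is -20.0 kcal/mol in electronic energy and -19.9 kcal/mol in free energy: a correction of +0.1 kcal/mol. +0.1 kcal/mol is the entropy term by itself: with the count of molecules unchanged, translation carries over and rotation nearly so. Over 14,077 computed steps of every class in which one molecule becomes another (up to 26 non-hydrogen atoms), the median of the corrections is 0.0 kcal/mol and four in five fall between -1.7 kcal/mol and +2.8 kcal/mol; so a step of no known class is estimated by its electronic reaction energy unchanged, with 2.8 kcal/mol as the margin. In this one class 192 steps are counted: median correction +0.4 kcal/mol, four fifths of them between +0.1 kcal/mol and +0.5 kcal/mol; this step's own correction lies at the lower end of that range. On a further step of the class the estimate of the reaction energy in free energy is its electronic reaction energy plus 0.4 kcal/mol, give or take 0.3 kcal/mol, that range's farthest reach from its median; it is the correction's spread that the margin measures: how accurate the reaction energy is at this level is another matter. On this step the coarser rule adds nothing: -20.0 kcal/mol against -19.9 kcal/mol computed, 0.1 kcal/mol apart, inside the coarser rule's margin of 2.8 kcal/mol. By the class's median, -20.0 kcal/mol plus 0.4 kcal/mol, the estimate for this step is -19.6 kcal/mol: a gap of 0.3 kcal/mol to the computed -19.9 kcal/mol, inside the class's margin of 0.3 kcal/mol; here the coarser rule comes nearer.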